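For the reaction `C/[CH:9]=[N+:1](/C)[O-:5].C/[CH:2]=[CH:8]/[N+](=O)[O-]>>C[C@@H:9]1[N:1](C)[O:5][C@@H:8]([N+](=O)[O-])[C@@H:2]1C`, trace the path from the two reactants to the ring, and say where the transition state lies and how high it stands.

In one partner, C9 carries a methyl group and a hydrogen and is joined by a double bond to N1. N1 carries a methyl group and O5; N1 bears a formal positive charge and O5 a formal negative charge. In the other partner, C2 carries a methyl group and a hydrogen, and C8 carries a hydrogen and the nitro group. C2 and C8 are joined by a double bond, so the nitro group stands next to C2.

As drawn, from left to right, this step is a 1,3-dipolar cycloaddition of a nitrone to an alkene.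

C9 is the carbon end of the dipole, O5 its oxygen end and N1 its middle atom, while C2 and C8 are the two alkene carbons. Two bonds form, C9-C2 and O5-C8. C9-N1 drops to a single bond, and C2-C8 drops to a single bond. The ring of the drawn product has five atoms: N1, O5, C8, C2 and C9. The transition state on this path is the endo one. The drawing leaves the energies and the timing of these changes open.

What follows is electronic energy at B3LYP-D3(BJ)/def2-SVP in the gas phase, with each barrier counted from the complex of the two partners, wherever nothing else is named. By bond order is meant the Wiberg bond order in the IAO basis.

The atoms to watch are C9 with C2 and O5 with C8. 25% into the stretch of the path in which the bonds change, the electronic energy at B3LYP-D3(BJ)/def2-SVP in the gas phase stands at 12.2 kcal/mol above the complex of the two partners; C9-C2 is 2.37 Å long (bond order 0.20), O5-C8 is 2.37 Å long (0.14).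

Where, along the formation of C9-C2 and O5-C8, does the transition state lie? The transition state comes at 46% of the stretch of the path in which the bonds change. Judged by how far the bond changes have come, the transition state is early.

The climb that carries C9 and C2, O5 and C8 to this transition state comes out as a 16.2 kcal/mol barrier in electronic energy above the complex of the two partners at B3LYP-D3(BJ)/def2-SVP in the gas phase. Beside it, for these same atoms, stands a 20.7 kcal/mol barrier in electronic energy above the complex of the two partners at ωB97M-V/def2-TZVP//B3LYP-D3(BJ)/def2-SVP in the gas phase.

Which of C9-C2 and O5-C8 has come further at that transition state? At the transition state, C9-C2 is further along than O5-C8.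

Do C9-C2 and O5-C8 change together or one after the other? Along the path O5-C8 lags behind C9-C2. C9-C2 has made half of its change by 46% of the stretch of the path in which the bonds change, and O5-C8 has made half of its change by 67% of that stretch. Along the path the bonds change in one stage.

Now look again at C9-C2 and O5-C8 in the stretch that remains. 98% into the stretch of the path in which the bonds change, the electronic energy at B3LYP-D3(BJ)/def2-SVP in the gas phase stands at 12.2 kcal/mol below the complex of the two partners; C9-C2 is 1.58 Å long (bond order 0.94), O5-C8 is 1.49 Å long (0.92).

The point at 98% of that stretch is not the path's end: its energy stands 8.4 kcal/mol above the minimum at the product end of the path. The whole step has a -20.6 kcal/mol reaction energy in electronic energy between the minima at the two ends of the path at B3LYP-D3(BJ)/def2-SVP in the gas phase.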